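`[N-:8]=[N+:5]=[N-:1].Cc1ccc([CH2:3][S+:6](C)C)cc1`

Notes to self on one step, and on what "the barrier" of that step can mean.

C3 is a methylene group with two neighbours. On one side stands a six-membered benzene ring that carries a methyl group para to it. On the other stands S6, which bears two methyl groups and the formal positive charge. The partner is a chain of three nitrogens, N8, N5 and N1, with a formal plus on the middle atom, a formal minus on each end and a net charge of minus one. It is the azide anion.

As drawn: `[N-:8]=[N+:5]=[N-:1].Cc1ccc([CH2:3][S+:6](C)C)cc1>>Cc1ccc([CH2:3][N:8]=[N+:5]=[N-:1])cc1.C[S:6]C`.

So N8-C3 forms and C3-S6 breaks, and the sulfur leaves with its two methyl groups as neutral dimethyl sulfide.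

As drawn, from left to right, this step is a bimolecular nucleophilic substitution at an onium salt by an anion.

How high should this be, going by the structures alone? The forecaster reasoned that the attraction between a negative nucleophile and a positive electrophile would lower the barrier. The aryl ring should stabilise the somewhat cationic carbon at the transition state through conjugation, and the para methyl group should reinforce that with a little electron release. Azide was thought to be a good compact nucleophile, and the forecaster judged the approach to a primary carbon to be easy. The forecaster pictured the azide already held beside the sulfonium in the complex. The step as a whole should run clearly downhill. A carbon-sulfur bond in a positively charged sulfonium would be traded for a carbon-nitrogen bond, and two ions would become two neutral molecules. The forecaster reasoned that this exchange would still release energy in a polar medium.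

Now for actual numbers, and first the convention: energies are given in electronic energy at ωB97M-V/def2-TZVP//B3LYP-D3(BJ)/ma-def2-SVP (with p functions on hydrogen) in a conductor-like polarizable continuum model of acetonitrile and a barrier is counted from the complex of the two partners, unless something else is named; the geometries were optimised in that medium too.

The calculation gives a barrier that comes to 21.7 kcal/mol above the complex of the two partners, in electronic energy at ωB97M-V/def2-TZVP//B3LYP-D3(BJ)/ma-def2-SVP (with p functions on hydrogen) in a conductor-like polarizable continuum model of acetonitrile.

On the climb, the blind forecast of 15.0 kcal/mol for the barrier in electronic energy above the complex of the two partners at ωB97M-V/def2-TZVP//B3LYP-D3(BJ)/ma-def2-SVP (with p functions on hydrogen) in a conductor-like polarizable continuum model of acetonitrile proved 6.7 kcal/mol too low.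

That is the bare electronic figure, the starting point for everything else on the list of kinds.

Zero-point energy is the vibrational energy a molecule keeps even at absolute zero.

With that term included, the step has a barrier that comes to 20.4 kcal/mol above the complex of the two partners, in electronic energy with zero-point energy at ωB97M-V/def2-TZVP//B3LYP-D3(BJ)/ma-def2-SVP (with p functions on hydrogen) in a conductor-like polarizable continuum model of acetonitrile.

Enthalpy comes next, with a barrier that comes to 20.3 kcal/mol above the complex of the two partners, in enthalpy at ωB97M-V/def2-TZVP//B3LYP-D3(BJ)/ma-def2-SVP (with p functions on hydrogen) in a conductor-like polarizable continuum model of acetonitrile.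

Then the free energy, where the step carries a barrier that comes to 21.7 kcal/mol above the complex of the two partners, in free energy (harmonic, 1 atm) at ωB97M-V/def2-TZVP//B3LYP-D3(BJ)/ma-def2-SVP (with p functions on hydrogen) in a conductor-like polarizable continuum model of acetonitrile.

Handling the low modes separately leaves a barrier that comes to 20.7 kcal/mol above the complex of the two partners, in free energy (low modes after Grimme, 1 atm) at ωB97M-V/def2-TZVP//B3LYP-D3(BJ)/ma-def2-SVP (with p functions on hydrogen) in a conductor-like polarizable continuum model of acetonitrile.

The final switch in this series is the standard state.

For the harmonic treatment, that brings a barrier that comes to 21.7 kcal/mol above the complex of the two partners, in free energy (harmonic, 1 M) at ωB97M-V/def2-TZVP//B3LYP-D3(BJ)/ma-def2-SVP (with p functions on hydrogen) in a conductor-like polarizable continuum model of acetonitrile.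

For the low-mode treatment, the entry is a barrier that comes to 20.7 kcal/mol above the complex of the two partners, in free energy (low modes after Grimme, 1 M) at ωB97M-V/def2-TZVP//B3LYP-D3(BJ)/ma-def2-SVP (with p functions on hydrogen) in a conductor-like polarizable continuum model of acetonitrile.

The other axis is the level of theory, so back to the bare electronic energy.

Keeping the structures of the saddle point and of the minima on both sides as B3LYP-D3(BJ)/ma-def2-SVP (with p functions on hydrogen) gave them, the barrier in electronic energy above the complex of the two partners in a conductor-like polarizable continuum model of acetonitrile is 14.2 kcal/mol at B3LYP-D3(BJ)/ma-def2-SVP (with p functions on hydrogen), 19.5 kcal/mol at PBE0-D3(BJ)/def2-TZVP, 22.3 kcal/mol at ωB97X-D/def2-TZVP and 21.7 kcal/mol at ωB97M-V/def2-TZVP.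

Where does the step lead? It ends at the benzylic azide and dimethyl sulfide.

The step has a reaction energy that comes to -10.4 kcal/mol between the minima at the two ends of the path, in electronic energy at B3LYP-D3(BJ)/ma-def2-SVP (with p functions on hydrogen) in a conductor-like polarizable continuum model of acetonitrile.

It also has a reaction energy that comes to -11.3 kcal/mol between the minima at the two ends of the path, in electronic energy at ωB97M-V/def2-TZVP//B3LYP-D3(BJ)/ma-def2-SVP (with p functions on hydrogen) in a conductor-like polarizable continuum model of acetonitrile.

The blind forecast of -25.0 kcal/mol for the reaction energy in electronic energy between the minima at the two ends of the path at ωB97M-V/def2-TZVP//B3LYP-D3(BJ)/ma-def2-SVP (with p functions on hydrogen) in a conductor-like polarizable continuum model of acetonitrile proved 13.7 kcal/mol too low.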